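A: Molecule A is `c1c[cH:10][c:5]([c:6]([C:9]#N)c1)-[c:3]1[c:8](c(nc2n(-c3ccccc3)nc([CH3:2])[c:4]21)-c1ccc(CC)cc1)[C:7]#N`: a six-membered ring with one nitrogen is fused to a five-membered ring with two nitrogens, and C3 of the six-membered ring is bonded to C5 of a benzene ring. A methyl group sits on the five-membered ring.

B: Molecule B is `[c:19]1([C:13](=[O:18])CC)[c:17](-[c:11]2[c:15]3ccccc3[nH][cH:16]2)[c:12](C#N)c(Nc2ccccc2)s1`: a thiophene whose C17 is bonded to C11, a carbon in the five-membered ring of an indole.

A: Both links are single bonds between aromatic ring carbons, yet molecule A joins two six-membered rings and molecule B joins two five-membered rings. In each the step is a biaryl-type turn through the plane.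

B: Where do the numbers come from?

A: The source of the coordinates and energies is OrbMol v2 (a neural network potential).

B: Which groups flank the first link?

A: Of the four atoms beside the axis of molecule A, C4 belongs to a fused ring, C8 bears a cyano group, C6 bears a cyano group and C10 bears a hydrogen. Going through the plane brings C4 of molecule A past C10 and C8 past C6.

B: And the geometry on the way over?

A: At the saddle point the twist about C3-C5 of molecule A comes to 16°; it is about 70° in the first minimum and about 70° in the second minimum. The dihedral angle C4-C3-C5-C6 of molecule A measures 169° at the saddle point. On the edge where C4 of molecule A faces C10, the closest contact at the transition state is H2···H10 at 2.14 Å. On the edge where C8 of molecule A faces C6, the closest contact at the transition state is C7···C9 at 2.76 Å.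

B: C3-C5 of molecule A reads 1.50 Å at the saddle, against 1.49 Å in the first minimum and 1.49 Å in the second minimum. In the first minimum the angle C8-C3-C5 of molecule A is 121°, at the saddle point 127°, in the second minimum 121°.

A: What reference stands behind the calculation?

B: The potential stands in for ωB97M-V/def2-TZVPD.

A: Now the thiophene and the indole. Of the four atoms beside the axis of molecule B, C19 bears an acyl carbon, C12 bears a cyano group, C15 belongs to a fused ring and C16 bears a hydrogen. In the flat form of molecule B C19 lines up with C16, and C12 with C15.

B: The angle between the two ring planes of molecule B moves from about 45° through 3° at the transition state to about 50°. Where C19 of molecule B passes C16, O18···H16 closes to 1.88 Å in the transition state. A turn about C13-C19 of molecule B comes with the motion. C13 is the carbonyl carbon, with an ethyl group on it.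

A: On what scale do the energies stand?

B: Energies are gas-phase electronic energy, counted from the starting form.

A: The computation shows a 31.2 kcal/mol barrier for molecule A, against a barrier of 11.6 kcal/mol for molecule B.

B: Each barrier comes from one starting conformer only.

A: End minus start of molecule A is 0.2 kcal/mol, too little to call one the lower. End minus start of molecule B is 0.2 kcal/mol, too little to call one the lower.

B: From molecule B to molecule A the barrier goes up by 19.6 kcal/mol.

A: What else separates the two drawings?

B: The molecules differ in more than the groups beside the axis.

A: Molecule A carries a phenyl group on a ring nitrogen and an ethylphenyl group on its six-membered ring, while molecule B carries a phenylamino group on the thiophene.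

B: One way over the top was computed per molecule, and more may exist.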